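On the board we have `CO[Si:7]C.CCC[SiH:3](C)C>>CCC[Si:3](C)(C)[Si@@H:7](C)OC`. Si7 carries two groups, a methyl group and a methoxy group. Si3 carries two methyl groups, a propyl group and H3. On the right-hand side the former H3 sits on Si7, and Si7 and Si3 are joined to each other. The step drawn here, read from left to right, is an insertion of a silylene into the Si-H bond of a hydrosilane. Partner A is `CO[Si:7]C`, which bears Si7, and partner B is `CCC[SiH:3](C)C`, which bears H3 and Si3.

Reading the two sides against each other, we count three changes: Si7-Si3 forms, Si7-H3 forms and Si3-H3 breaks. So the methoxy group sits next to both new bonds at Si7, and the propyl group and two methyl groups stay on Si3 throughout. Several things are open. How long are these three bonds at the saddle point, and how far has each come? Which partner gives up electrons? What does it cost to bend each partner into shape? How high is the climb, and where does the step end?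

We take the saddle point to begin with, which has a single imaginary frequency of 297i cm-1. The optimised structure has 2.45 Å for Si7-Si3 and 1.71 Å for Si7-H3 and 1.73 Å for Si3-H3 at the transition state. The bond that breaks starts from Si3-H3 measuring 1.51 Å at the reactant end of the path, and the two new bonds end at Si7-Si3 measuring 2.35 Å at the product end of the path and Si7-H3 measuring 1.50 Å.

How far has each come? For that we need a measure: by bond order is meant the Wiberg bond order in the IAO basis, by charge the IAO charge, at B3LYP-D3(BJ)/def2-SVP. Si7-Si3 has covered 61% of the way to its product bond order at the transition state. Si7-H3 has covered 54% of the way to its product bond order, and Si3-H3 has covered 53% of the way to its product bond order. Si7-H3 and Si3-H3 are about equally far along at the transition state. Where does that put the saddle point between the two ends? The three forming and breaking bonds have made 56% of their change in bond order on average at the transition state, and the transition state is central. As for the shape of the path, the path has a single stage. Which bond carries the motion at the saddle point? Si3-H3 makes up 66% of the stretching of the three forming and breaking bonds in the imaginary mode.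

Now the electrons. Between the partners, partner B has given up 0.10 e of charge at the transition state, and partner A has taken up 0.10 e of charge at the transition state. On H3 itself the calculation has a charge of -0.17 e on H3 at the reactant end of the path and a charge of -0.11 e on H3 at the transition state. Turning to the frontier orbitals, the gap from the HOMO of partner B to the LUMO of partner A at B3LYP-D3(BJ)/def2-SVP, 6.0 eV, is smaller than the gap from the HOMO of partner A to the LUMO of partner B at B3LYP-D3(BJ)/def2-SVP, 7.2 eV.

Before any energy enters, we fix the convention: the level is M06-2X/def2-TZVP//B3LYP-D3(BJ)/def2-SVP in the gas phase, the energies are given in electronic energy and a barrier is counted from the complex of the two partners, unless something else is named. Bending the partners into shape comes next, and the electronic distortion energy of partner A at B3LYP-D3(BJ)/def2-SVP in the gas phase, 5.1 kcal/mol, is smaller than that of partner B, 23.6 kcal/mol. The 5.1 kcal/mol of electronic energy to distort partner A, the 23.6 kcal/mol of electronic energy to distort partner B and the electronic interaction energy of -23.1 kcal/mol between them add up to the barrier of 5.6 kcal/mol in electronic energy above the separated molecules at B3LYP-D3(BJ)/def2-SVP in the gas phase.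

How high is the climb from the complex? The calculation gives a barrier of 9.0 kcal/mol at M06-2X/def2-TZVP//B3LYP-D3(BJ)/def2-SVP in the gas phase, in electronic energy, above the complex of the two partners. Where does the step end? For the overall step we have a reaction energy of -35.4 kcal/mol at M06-2X/def2-TZVP//B3LYP-D3(BJ)/def2-SVP in the gas phase, in electronic energy, between the minima at the two ends of the path.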